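Question: what happens to the bonds in the step `CC1(C)N=[CH:2][CH:9]1[CH:5]=[O:3]>>CC1(C)N=[CH:2][O:3][CH:5]=[CH:9]1`, and how high is its barrier? On C9 sits a formyl group, made up of carbon C5 and oxygen O3, and C9 also bears one hydrogen; its ring neighbour C2 is the carbon of an imine double bond and bears one hydrogen as well. The bonds that change in this step: a carbon-oxygen bond forms, a carbon-carbon bond breaks, a carbon-carbon single bond becomes a double bond and a carbon-oxygen double bond becomes a single bond; the members of its class, steps that start from one molecule, drawn from two public data sets and recomputed here, share this pattern. The class takes in which changing bonds share an atom and leaves out all else in a structure; in size the members go up to 10 non-hydrogen atoms. The reactant `CC1(C)N=[CH:2][CH:9]1[CH:5]=[O:3]` is one neutral molecule with a four-membered ring of C2, C9, a ring nitrogen and a quaternary carbon. That quaternary carbon carries two methyl groups and is bonded to C9 and to the ring nitrogen, and the nitrogen is double-bonded to C2. The formyl group stands outside the ring. C2-C9 breaks and the four-membered ring opens. C2-O3 forms, joining the formyl oxygen to the imine carbon. C5-O3 drops to a single bond, and C5-C9 rises to a double bond. At the saddle point the reacting atoms C2, O3, C5 and C9 form a ring of four atoms. The product `CC1(C)[CH:9]=[CH:5][O:3][CH:2]=N1` has a new six-membered ring with O3 in it, bonded to both C2 and C5: C2 now bears O3 in place of C9, and C9 now bears only C5 as its partner from the former formyl group.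
One level throughout, B3LYP-D3(BJ)/def2-SVP, gas phase, geometries and harmonic frequencies included; in this class one molecule passes through the saddle point; each barrier is taken from the minimum at the reactant end of the path. At absolute zero the vibrations still hold energy, the zero-point energy; its change up to the saddle point corrects the electronic barrier. For this step the calculation gives 55.7 kcal/mol in electronic energy and 53.6 kcal/mol with zero-point energy: its correction is -2.1 kcal/mol. 244 steps counted for the class: a median correction of -2.4 kcal/mol, four in five between -3.3 kcal/mol and -1.3 kcal/mol; this step's correction lies inside that range. Taking 2.4 kcal/mol off the electronic barrier of each of these steps gave the one with zero-point energy to within 1.1 kcal/mol in at least four cases in five: the margin to keep. On this step the rule predicts 53.3 kcal/mol, the calculation finds 53.6 kcal/mol, 0.3 kcal/mol away, inside the margin.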